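Notes to self on `C[CH2:2][NH:8][CH:7](O)[CH:3]=O>>[H]/[N:8]=[CH:7]\O.C[CH2:2][CH:3]=O`.

The forecaster thought of a concerted fragmentation with an alkyl migration as soon as it saw these structures. Reading the drawing myself: C2 carries a methyl group and is bonded to N8, N8 is bonded to C7, C7 carries a hydroxyl group and is bonded to C3, and C3 is the aldehyde carbon. The atoms C2, N8, C7 and C3 form an open chain in the reactant, with C2 and C3 at its two ends. C2-N8 and C7-C3 break, C2-C3 forms, and C7-N8 rises to a double bond. C3 swaps C7 for C2 and keeps its oxygen, ending up in `CCC=O`. N8 keeps its hydrogen, C7 keeps its hydrogen and its hydroxyl group, and the pair ends up in `[H]/N=C\O`.

The forecaster pictured C2 crossing from N8 to C3 in one motion, through a four-centre array of C2, N8, C7 and C3. It judged this kind of migration poorly suited to orbital overlap. The forecaster reasoned that the saturated migrating carbon would have to carry a single lobe between two centres while the framework of the ring rearranged. It expected a barrier well above that of ordinary pericyclic steps. The forecaster reasoned that the barrier would stay under the energy of full homolysis because the forming C2-C3 bond and the developing double bond between N8 and C7 would return some energy.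

The forecaster thought the groups would help a little. It reasoned that the hydroxyl group on C7 and the lone pair on N8 would stabilise the developing double-bond fragment as C7-C3 stretched. It argued that the aldehyde group would make C3 electrophilic and that the carbonyl oxygen would accept charge from the incoming C2. The methyl group on C2 was thought to give only mild stabilisation to the migrating carbon.

At the transition state C2-N8 should be stretched clearly past a normal single bond, with substantial overlap remaining. C7-C3 should be stretched in a similar way and slightly less, because the forming double bond would assist it. The forecaster concluded that the transition state should sit central between reactant and products.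

Now the energies, starting from the two ends of the path. Energies are given in electronic energy at ωB97M-V/def2-TZVP//B3LYP-D3(BJ)/def2-SVP in the gas phase, unless something else is named, and a barrier is counted from the minimum at the reactant end of the path. The whole step carries a -7.1 kcal/mol reaction energy in electronic energy between the minima at the two ends of the path at ωB97M-V/def2-TZVP//B3LYP-D3(BJ)/def2-SVP in the gas phase. The climb comes out as a 95.8 kcal/mol barrier in electronic energy above the minimum at the reactant end of the path at ωB97M-V/def2-TZVP//B3LYP-D3(BJ)/def2-SVP in the gas phase. The blind forecast of 62.0 kcal/mol for the barrier in electronic energy above the minimum at the reactant end of the path at ωB97M-V/def2-TZVP//B3LYP-D3(BJ)/def2-SVP in the gas phase was 33.8 kcal/mol too low.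

Then the distances, one bond at a time, starting with the two bonds on their way out. The carbon-carbon one has C7-C3 at 1.53 Å at the reactant end of the path and then C7-C3 at 1.71 Å at the transition state. The forecast of 1.95 Å for C7-C3 was 0.24 Å too long. The carbon-nitrogen one has C2-N8 at 1.46 Å at the reactant end of the path and then C2-N8 at 2.43 Å at the transition state. The forecast of 2.05 Å for C2-N8 was 0.38 Å too short. The new carbon-carbon bond has C2-C3 at 2.10 Å and ends with C2-C3 at 1.50 Å at the product end of the path.

Next, the bonding itself. By bond order is meant the Wiberg bond order in the IAO basis, by charge the IAO charge, at B3LYP-D3(BJ)/def2-SVP. The two bonds on their way out show a C7-C3 bond order of 0.60 at the transition state and a C2-N8 bond order of 0.24. The other two bonds on my list show a C2-C3 bond order of 0.43 and a C7-N8 bond order of 1.26. Now the progress of each bond. C2-C3 has made 42% of its change in bond order, and C7-C3 has made 36% of its change in bond order. C2-N8 has made 76% of its change in bond order. The path has a single stage, and along the path C7-C3 lags behind C2-N8. The three forming and breaking bonds have made 51% of their change in bond order on average at the transition state. The blind forecast that the transition state would be central holds: the transition state is central.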